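Which bonds change in `Cc1cccc(-[n:7]2[n:8][c:3](C)[o:1][c:6]2=O)c1>>Cc1cccc([N-:7][N+:8]#[C:3]C)c1.O=[C:6]=[O:1]`, and what does this step teach me about a further one of its kind?

Start with the two bonds that break, C3-O1 and N7-C6; the drawing shows no bond forming between atoms that were previously apart.

As drawn, from left to right, this step is a loss of carbon dioxide from a 1,3,4-oxadiazol-2(3H)-one to a nitrile imine.

Take the left side now. The reactant `Cc1cccc(-[n:7]2[n:8][c:3](C)[o:1][c:6]2=O)c1` holds a five-membered ring, and walking round it you meet N7, N8, C3, O1 and C6. C3 carries a methyl group. C6 carries an oxygen outside the ring, as a carbonyl group. N7 carries a phenyl ring, which has a methyl group meta to that nitrogen.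

With both ring bonds cut, the ring comes apart into two molecules. One product, `C[C:3]#[N+:8][N-:7]c1cccc(C)c1`, is an open chain: the aryl group on N7, then N8, then C3 with its methyl group. N7 bears a formal negative charge and N8 a formal positive charge. C3-N8 is drawn here as a triple bond, where the ring has it drawn as a double bond. The other product, `O=[C:6]=[O:1]`, is carbon dioxide, built from C6, O1 and the carbonyl oxygen. C6-O1 rises to a double bond, and C6 ends with two double bonds to oxygen.

The geometries come from B3LYP-D3(BJ)/def2-SVP and stay the same at both levels; the comparison is of electronic energies in the gas phase; by reaction energy is meant the difference between the separate, relaxed molecules of the two sides.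

From B3LYP-D3(BJ)/def2-SVP to ωB97M-V/def2-TZVP this step's reaction energy goes from 45.0 kcal/mol to 49.6 kcal/mol, a shift of +4.6 kcal/mol.

In this class, with 111 steps counted, the shift has its median at +4.0 kcal/mol; +3.3 kcal/mol to +4.9 kcal/mol holds eight of ten; this step, one of those counted, lies inside that span.

For a further step in this class, add 4.0 kcal/mol to the value at B3LYP-D3(BJ)/def2-SVP, and the result estimates that step's reaction energy at ωB97M-V/def2-TZVP, allowing 0.9 kcal/mol, that span's farthest reach from its median; that margin is on the change of level alone.

For this step the rule yields 45.0 kcal/mol plus 4.0 kcal/mol, that is 49.0 kcal/mol; at ωB97M-V/def2-TZVP the calculation gives 49.6 kcal/mol; the difference, 0.6 kcal/mol, is inside the margin.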